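Every bond stays in place on both sides of this step, and the start and the end are drawn alike: `c1cc(Cl)cc2c1c([NH:6][C@@H:1]([CH:4](C)C)[C:5]([N:2]1[CH2:8]CN(C)C[CH2:7]1)=[O:3])ccn2`. You asked how this amide turns and what the turn costs, and the moving part is C5-N2, which joins the carbonyl carbon to a nitrogen of the piperazine ring. The step is a turn about the bond from carbon to nitrogen in a tertiary amide. C5 also holds O3 and C1, C1 carries the isopropyl group containing C4 and the chloroquinolinyl amino group whose nitrogen holds H6, and N2 carries the ring methylene carbons C7 and C8. The source of energies and structures is a neural network potential, OrbMol v2.

The forecaster, who saw the structures, the kind of step and a remark on the starting form, and no number, began with the nitrogen lone pair donating into the carbonyl, a donation that the rotation had to break. With no polar medium to favour the planar form, a plain dialkyl amide seemed to set the ceiling for the barrier. The forecaster then trimmed that estimate, reasoning that the branched C1 pressed against C7 at the start, that twisting relieved some of this, and that the other ring nitrogen withdrew electrons inductively. H6 seemed able to touch O3 weakly in the planar form, and that contact looked likely to survive the twist in part, leaving the barrier almost untouched. Exchanging C7 and C8 swapped equivalent ring methylenes that differed only through the distant stereocentre and the ring's orientation relative to the side chain, so the forecaster took the rotamers as almost degenerate, with the end a little above the start. At the saddle the lone pair stood orthogonal to the carbonyl, and C5-N2 was judged to reach almost a single-bond length.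

Now for what the calculation found. The side of O3 is held by C8 before the turn and by C7 after the turn. The dihedral angle O3-C5-N2-C8 is about 5° before the turn, 69° at the transition state and about 150° after the turn, and the dihedral angle O3-C5-N2-C7 runs from about 180° before the turn to -54° at the saddle point and to about -5° after the turn. At the transition state C8 and C7 straddle the carbonyl plane and lean toward O3. Before the turn C5-N2 is 1.36 Å, at the saddle point 1.44 Å, after the turn 1.37 Å. The angle sum at N2 is 360° before the turn, about 330° at the saddle point and 356° after the turn. C5-O3 runs from 1.22 Å through 1.20 Å at the saddle point to 1.22 Å, and C5-C1 runs from 1.54 Å before the turn to 1.53 Å in the transition structure and to 1.54 Å after the turn. The group joined through C1-C5 turns as well: at the saddle point the torsion angle C4-C1-C5-O3 comes to -55°; it is about 10° before the turn and about -80° after the turn. Before the turn the contact H6···N2 is 3.1 Å, at the transition state 2.1 Å, after the turn 2.4 Å. OrbMol v2 imitates ωB97M-V with def2-TZVPD. Those same geometries carry the energies that answer your question.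

Gas-phase electronic energy is meant, counted from the starting minimum. The turn costs a barrier of 14.0 kcal/mol. The path started from one initial conformer. The end lies 7.2 kcal/mol above the start, which leaves a barrier of 6.8 kcal/mol for the way back. Just one of the two ways over the top was computed. Set against the forecast, for the barrier the guess stood at 16.0 kcal/mol, 2.0 kcal/mol too high. The forecast of 0.3 kcal/mol for end minus start came out 6.9 kcal/mol too low, and the guess of 1.45 Å for the axis at the saddle point turned out 0.01 Å too long.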